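`C=[C:1](N)[CH:2](C)[C:7](C)=[O:8].[OH2:5]`

Notes to self, ring of changing bonds: at the saddle point the reacting atoms C1, C2, O5, H5, O8 and C7 form a ring of six atoms. The full step is `C=[C:1](N)[CH:2](C)[C:7](C)=[O:8].[OH2:5]>>C=[C:1](N)[C:7](C)([OH:8])[CH:2](C)[OH:5]`.

Reading it off the drawn structures. In `C=[C:1](N)[CH:2](C)[C:7](C)=[O:8]` the carbon C2 carries a methyl group and sits between C1, the amino-bearing alkene carbon, and C7, the carbonyl carbon. The other reactant is the molecule `[OH2:5]`. Going round the ring: C2-C1 breaks and C7-C1 forms, so the alkenyl group shifts from C2 to its neighbour C7. The vacated C2 takes the oxygen, meaning C2-O5 forms. O5-H5 breaks and O8-H5 forms, so the hydrogen ends up on the former carbonyl oxygen. C7-O8 drops to a single bond. That is three bonds formed, two broken, and the product is the diol `C=C(N)C(C)(O)C(C)O`.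

The saddle point and the minima on both sides were optimised at B3LYP-D3(BJ)/def2-SVP in the gas phase; every other level is a single point on those structures.

Questions to keep open. How high is the barrier at the level of the geometries? What do the other levels give? What does the dispersion term contribute?

Convention for everything below: unless something else is named, an energy here is an electronic energy at B3LYP-D3(BJ)/def2-SVP in the gas phase, and a barrier is counted from the separated molecules.

Barriers, B3LYP family and then the other level: with the saddle point and the minima on both sides kept as optimised at B3LYP-D3(BJ)/def2-SVP, the barrier in electronic energy above the separated molecules in the gas phase comes to 53.7 kcal/mol at B3LYP-D3(BJ)/def2-SVP, 58.2 kcal/mol at B3LYP/def2-SVP and 60.9 kcal/mol at M06-2X/def2-TZVP.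

For the dispersion term by itself, at B3LYP-D3(BJ)/def2-SVP, in electronic energy, the D3(BJ) dispersion term lowers the barrier, counted from the separated molecules, by 4.5 kcal/mol.

Then the shift for the remaining level: set against B3LYP-D3(BJ)/def2-SVP, M06-2X/def2-TZVP//B3LYP-D3(BJ)/def2-SVP raises the barrier, counted from the separated molecules, by 7.2 kcal/mol, both in electronic energy in the gas phase.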